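The forecaster could see the drawn reaction, the list of bonds that change, the level and the medium, but could see no number of the calculation. The step is drawn as `C[C@@H:5]1[CH:1]=[C:8](C(F)(F)F)[CH2:3][C:2](=O)[O:7]1>>C/[CH:5]=[CH:1]/[C:8](C(F)(F)F)=[CH2:3].O=[C:2]=[O:7]`. The step drawn here, read from left to right, is a retro-hetero-Diels-Alder loss of carbon dioxide from a 3,6-dihydro-2-pyranone to a diene. The molecule on the left holds a six-membered ring with one double bond and one carbonyl group. C5 carries a methyl group and is joined to O7 and to C1, C1 is doubly bonded to C8, C8 carries the trifluoromethyl group, and C3 is a methylene linking C8 to the carbonyl carbon C2. Two bonds must break, C3-C2 and C5-O7. C3-C8 rises to a double bond, C1-C5 rises to a double bond, and C8-C1 drops to a single bond, which leaves C5, C1, C8 and C3 as the conjugated diene. O7-C2 rises to a double bond, and C2 departs with its two oxygen atoms as carbon dioxide.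

The forecaster reasoned that the two breaking bonds should be unequal. It argued that stretching C5-O7 would build partial positive character on C5, and that the methyl group and the neighbouring double bond would stabilize that character. The forecaster expected less assistance for the carbon-carbon bond next to the carbonyl. The forecaster thought that the trifluoromethyl group on C8 would slightly disfavour that positive character on C5. It concluded that this group would offer no lowering of the barrier. The forecaster assumed that two strong sigma bonds would have to be paid for. It expected only two sources of compensation: the cyclic transition state and the stability of the departing carbon dioxide. It expected the entropy gain of fragmentation to lower the free energy of activation only modestly. From this balance the forecaster concluded on one figure for the barrier. The forecaster pictured both bonds at the transition state as stretched beyond their bonded lengths and short of complete separation. It guessed one length for each, and it judged that such a structure would stand midway along the path, in a central position.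

The energies come next. What follows is free energy (harmonic, 1 atm) at ωB97M-V/def2-TZVP on geometries from B3LYP-D3(BJ)/def2-SVP in the gas phase wherever nothing else is named, with each barrier counted from the reactant at its lowest located minimum. The step as drawn comes with a reaction energy of -10.8 kcal/mol in free energy (harmonic, 1 atm) between the separate, relaxed molecules of the two sides at ωB97M-V/def2-TZVP//B3LYP-D3(BJ)/def2-SVP in the gas phase. The calculation gives a 42.1 kcal/mol barrier in free energy (harmonic, 1 atm) above the reactant at its lowest located minimum at ωB97M-V/def2-TZVP//B3LYP-D3(BJ)/def2-SVP in the gas phase. The blind forecast of 44.0 kcal/mol for the barrier in free energy (harmonic, 1 atm) above the reactant at its lowest located minimum at ωB97M-V/def2-TZVP//B3LYP-D3(BJ)/def2-SVP in the gas phase was 1.9 kcal/mol too high, which counts as a hit.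

The length of each breaking bond is the next question. The carbon-carbon bond goes from a C3-C2 distance of 1.52 Å at the reactant end of the path to a C3-C2 distance of 1.77 Å at the transition state. The forecast of 2.30 Å for C3-C2 was 0.53 Å too long. For the carbon-oxygen bond the optimised structures have a C5-O7 distance of 1.44 Å at the reactant end of the path and a C5-O7 distance of 2.21 Å at the transition state. The forecast of 2.05 Å for C5-O7 was 0.16 Å too short.

Charges are IAO charges and bond orders are Wiberg bond orders in the IAO basis, at B3LYP-D3(BJ)/def2-SVP. The breaking pair stands at C3-C2 with a bond order of 0.60 at the transition state and C5-O7 with a bond order of 0.26. In the carbon skeleton of the diene the calculation locates C3-C8 with a bond order of 1.28, C1-C5 with a bond order of 1.42 and C8-C1 with a bond order of 1.43. The two atoms bound for carbon dioxide share O7-C2 with a bond order of 1.51. C3-C2 has made 37% of its change in bond order, and C5-O7 has made 72% of its change in bond order. As for the sequence, along the path C3-C2 lags behind C5-O7. On average the two breaking bonds stand at 55% of their change in bond order at the transition state. The path has a single stage. The blind forecast that the transition state would be central holds: this is a central transition state.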